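Look with me at the two molecules before any energy is mentioned. The first is `[CH:4]#[N+:6][O-:2]`, three heavy atoms in a row: the carbon C4 carries one hydrogen, N6 bears the formal positive charge, O2 the formal negative one. The second is `O=C/[CH:1]=[CH:3]/c1ccco1`. Its double bond C3-C1 has an aldehyde group on C1 and a furan ring on C3, and the two groups are drawn trans across it.

What has to happen to reach `O=C[C@H:1]1[O:2][N:6]=[CH:4][C@@H:3]1c1ccco1`? Two bonds form: C4-C3 is a new bond, and O2-C1 is a new bond as well. C3-C1 drops to a single bond, and the triple bond C4-N6 is drawn as a double bond in the product. The product holds a new ring of five atoms, with the aldehyde group still on C1 and the furan still on C3. At the saddle point the reacting atoms form a ring of five atoms, and the aldehyde's carbonyl group is s-cis to the reacting double bond C3-C1.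

Now the question of today: how high is the barrier? And which number do you mean when you say that? One saddle point, several correct answers. Let us fix a convention: energies are given in electronic energy at ωB97M-V/def2-TZVP//B3LYP-D3(BJ)/def2-SVP in the gas phase, unless something else is named, and a barrier is counted from the separated molecules.

On that footing the climb comes out as a barrier of 15.6 kcal/mol in electronic energy above the separated molecules at ωB97M-V/def2-TZVP//B3LYP-D3(BJ)/def2-SVP in the gas phase.

What does the zero-point energy do? Here going from electronic energy to electronic energy with zero-point energy at B3LYP-D3(BJ)/def2-SVP in the gas phase raises the barrier, counted from the separated molecules, by 1.3 kcal/mol. And the step on to enthalpy? You find that going from electronic energy to enthalpy at B3LYP-D3(BJ)/def2-SVP in the gas phase moves the barrier, counted from the separated molecules, by 0.3 kcal/mol, which counts as about the same.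

Next comes the free energy, and here you need to watch the size of the step. In the calculation, going from electronic energy to free energy (harmonic, 1 atm) at B3LYP-D3(BJ)/def2-SVP in the gas phase raises the barrier, counted from the separated molecules, by 12.1 kcal/mol. The result is a barrier of 27.7 kcal/mol in free energy (harmonic, 1 atm) above the separated molecules at ωB97M-V/def2-TZVP//B3LYP-D3(BJ)/def2-SVP in the gas phase.

How are the low vibrational modes handled? With the other treatment the same saddle point has a barrier of 28.4 kcal/mol in free energy (low modes after Grimme, 1 atm) above the separated molecules at ωB97M-V/def2-TZVP//B3LYP-D3(BJ)/def2-SVP in the gas phase.

One choice remains, the standard state. For a dissolved species the standard state of a free energy is a concentration of one mole per litre, in place of the pressure of one atmosphere used for a gas. With the harmonic treatment this gives a barrier of 25.8 kcal/mol in free energy (harmonic, 1 M) above the separated molecules at ωB97M-V/def2-TZVP//B3LYP-D3(BJ)/def2-SVP in the gas phase. With the low modes treated after Grimme you arrive at a barrier of 26.5 kcal/mol in free energy (low modes after Grimme, 1 M) above the separated molecules at ωB97M-V/def2-TZVP//B3LYP-D3(BJ)/def2-SVP in the gas phase.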